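`CC(C)(C)/[C:9]([CH+][CH:2]=[CH2:7])=[CH:1]\C`

A tert-butyl group sits on C9 and a methyl group sits on C1 in the reaction as drawn, `CC(C)(C)/[C:9]([CH+][CH:2]=[CH2:7])=[CH:1]\C>>CC(C)(C)[C:9]1=C[CH+:2][CH2:7][C@@H:1]1C`. The step drawn here, read from left to right, is a 4 pi electrocyclic ring closure of a pentadienyl cation. The reactant `[CH2:7]=[CH:2][CH+]/[C:9](=[CH:1]/C)C(C)(C)C` is an open chain of five carbons: C1, C9, an unlabelled methine carbon, C2 and C7. Its one positive formal charge is drawn on the unlabelled carbon at the centre of this chain. On one side of that central carbon lies the double bond C9-C1, and on the other side lies the double bond C7-C2. C9 bears no hydrogen: its three neighbours are the quaternary carbon of the tert-butyl group, C1 and the central carbon. The tert-butyl group and the methyl group stand cis across C9-C1 as drawn. C1 is one end of the chain and carries one hydrogen and the methyl group. C7 is the other end, an unsubstituted methylene. C2 carries one hydrogen and links C7 to the central carbon. Reactant and product are isomers, and each is a monocation. The new bond C7-C1 forms between the two chain ends. C7-C2 drops to a single bond, and C9-C1 drops to a single bond. The product `C[C@H:1]1[CH2:7][CH+:2]C=[C:9]1C(C)(C)C` contains a five-membered ring of C1, C9, the former central carbon, C2 and C7. A new double bond joins C9 to the former central carbon, and the positive formal charge is now drawn on C2. C1 is a stereocentre bearing hydrogen and the methyl group, with one configuration drawn. Both barriers are electronic energies in the gas phase, counted from the reactant at its lowest located minimum, on geometries from B3LYP-D3(BJ)/def2-SVP. 5.9 kcal/mol at B3LYP-D3(BJ)/def2-SVP, 3.9 kcal/mol at ωB97M-V/def2-TZVP: this step's barrier moves by -2.0 kcal/mol between the two. Eight of ten of the 87 steps of its class computed alike show a move between -4.3 kcal/mol and -0.3 kcal/mol, with a median of -2.1 kcal/mol: this step lies inside that span. The barrier at B3LYP-D3(BJ)/def2-SVP with the class's median added came within 2.2 kcal/mol of the barrier at ωB97M-V/def2-TZVP in eight of ten or more of these steps: allow for as much on a next step of the class. For this step too the sum came within the allowance: 3.8 kcal/mol, 0.1 kcal/mol from its barrier at ωB97M-V/def2-TZVP; without the median added the miss is 2.0 kcal/mol; this step is one of the 87 steps counted.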